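`C[SiH:4](C)[CH2:9][C:8](c1cccc(C#N)c1)=[O:1]`

Si4-O1 has to form and Si4-C9 has to break in this reaction: `C[SiH:4](C)[CH2:9][C:8](c1cccc(C#N)c1)=[O:1]>>C[SiH:4](C)[O:1][C:8](c1cccc(C#N)c1)=[CH2:9]`. The step drawn here, read from left to right, is a 1,3-shift of a silyl group from carbon to oxygen. On the left stands a ketone. Its carbonyl carbon C8 carries O1 by a double bond, and it also carries a benzene ring and the methylene carbon C9. That ring has a cyano group in the meta position to C8. C9 has two hydrogens and is joined to Si4, and Si4 carries two methyl groups and one hydrogen, which gives it three carbons as neighbours in the reactant. On the right stands a silyl enol ether. Si4-O1 is the new bond on this side, and Si4-C9 is gone. C8-O1 drops to a single bond, and C9-C8 rises to a double bond. O1 now bridges Si4 and C8, each by a single bond. C9 is a methylene end, with C8 as its one bonded heavy atom, and C8 is the inner alkene carbon, bearing the ring and O1. Si4 in the product has two carbons, one oxygen and one hydrogen as neighbours. All energies are electronic energies in the gas phase; the geometries come from B3LYP-D3(BJ)/def2-SVP and stay the same at both levels; reaction energies are differences between the reactant and the product, each at its lowest located minimum. At B3LYP-D3(BJ)/def2-SVP this step's reaction energy is -7.3 kcal/mol; at B3LYP-D3(BJ)/def2-TZVP it is -9.6 kcal/mol; that is a shift of -2.3 kcal/mol. Among the 203 steps counted for this class, shifts run from -3.3 kcal/mol to -1.8 kcal/mol in eight cases of ten, with a median of -2.5 kcal/mol; among those counted, this step lies inside that span. As to a further step of the class, its reaction energy at B3LYP-D3(BJ)/def2-SVP less 2.5 kcal/mol stands for the one at B3LYP-D3(BJ)/def2-TZVP; 0.8 kcal/mol is the margin (how far that span reaches from its median); the margin tells how well the one level can stand in for the other in this class, not how accurate either is. This step by the rule: -7.3 kcal/mol less 2.5 kcal/mol comes to -9.8 kcal/mol; the calculation at B3LYP-D3(BJ)/def2-TZVP has -9.6 kcal/mol; the difference, 0.2 kcal/mol, is inside the margin.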